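`O=C(C(F)(F)F)/[CH:9]=[CH:2]/[O:6][CH2:1][C:5]#[CH:7]>>O=C(C(F)(F)F)[C@@H:9]([CH:7]=[C:5]=[CH2:1])[CH:2]=[O:6]`

`CCOC(=O)/[CH:9]=[CH:2]/[O:6][CH2:1][C:5]#[CH:7]>>CCOC(=O)[C@H:9]([CH:7]=[C:5]=[CH2:1])[CH:2]=[O:6]`

One class holds both reactions shown: taken from left to right as drawn, either one is a propargyl Claisen-type [3,3]-sigmatropic rearrangement to an allene.

Same in both: six labelled atoms, C7, C5, C1, O6, C2 and C9, joined in that order as an open chain on the left-hand side of the trifluoroacetyl member and of the ethoxycarbonyl member. There, C7 is the terminal carbon of the triple bond C5-C7, C1 is a methylene carbon between C5 and O6, and C2 and C9 share a double bond, with O6 on C2. On the right-hand side of each member, C9 carries a new bond to C7: C9-C7 is the bond the left-hand side lacks. O6-C1 is gone. C2-O6 rises to a double bond, so C2 is now an aldehyde carbon. C9-C2 drops to a single bond. C5-C7 is a double bond on the right, and C1-C5 rises to a double bond: C7, C5 and C1 now form an allene, attached through C7 to C9. The one group that changes is the group on C9: trifluoroacetyl in the trifluoroacetyl member, ethoxycarbonyl in the ethoxycarbonyl member. On each side it sits directly on C9, an atom whose bonds change: on the left on a carbon of the double bond to C2, on the right on the carbon that bears the aldehyde carbon and the allene.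

The structures of reactants and products were optimised once, at B3LYP-D3(BJ)/def2-SVP, and their harmonic frequencies come from that level too; a reaction energy is, for both members, the difference between the reactant and the product, each at its lowest located minimum, left-hand side subtracted from right-hand side; lower means more negative or less positive, and a lower member is named only where the two differ by more than 1.0 kcal/mol; neither the level nor the medium changes: each number is a reaction energy at B3LYP-D3(BJ)/def2-SVP in the gas phase; in the free energies the temperature is 298.15 K and each molecule is an ideal gas at 1 atm.

In electronic energy the reaction energy of the trifluoroacetyl member is -13.1 kcal/mol and that of the ethoxycarbonyl member -15.9 kcal/mol: the ethoxycarbonyl member is lower in reaction energy by 2.8 kcal/mol.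

The trifluoroacetyl member's reaction energy in free energy amounts to -14.9 kcal/mol, the ethoxycarbonyl member's to -18.2 kcal/mol; the ethoxycarbonyl member's reaction energy is the lower of the two, by 3.3 kcal/mol.

Run the ethoxycarbonyl member's reaction forwards and the trifluoroacetyl member's backwards, on paper: the energy of that exchange is the ethoxycarbonyl member's reaction energy less the trifluoroacetyl member's.

From electronic energy to free energy, -1.8 kcal/mol is the shift of the trifluoroacetyl member's reaction energy and -2.3 kcal/mol that of the ethoxycarbonyl member's; the difference between the two changes by 0.5 kcal/mol, from -2.8 kcal/mol to -3.3 kcal/mol.

For this class the count runs over 79 pairs, which draw on 54 reactions: one reaction energy shifts by 1.2 kcal/mol and a pair's difference by 0.9 kcal/mol (median sizes); in eight pairs out of ten the difference changes by 1.5 kcal/mol at most; a lower member is named in electronic energy in 69 pairs; in free energy that member stays lower in 67, gives way in none, and the call is too close in 2; that count includes this pair.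

For a pair of the class that was not counted, take the difference in free energy to be its value in electronic energy: within 1.5 kcal/mol of that value eight times out of ten; the lower member stays the lower in 67 of 69 pairs that can be ranked; for a single reaction energy the median shift is 1.2 kcal/mol, above the difference's 0.9 kcal/mol yet under two times that; the 1.5 kcal/mol reflects how the differences scatter, not how accurate the harmonic treatment is.

This pair's own difference changes by 0.5 kcal/mol between the two settings, within the rule's 1.5 kcal/mol; in electronic energy as in free energy, the lower reaction energy belongs to the ethoxycarbonyl member.

How often such an estimate holds was counted on some computed cases of the class; for further cases it may hold less often.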